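You asked what happens when this four-membered ring opens, and whether it matters which alkene comes out of it.

Both paths leave the same structure, `CO[C:9]1=[C:1](OC)[C@@H:4](Oc2ccccc2)[C:6]1=O`, and they differ in the alkene they end in: the Z-alkene path gives `CO[C:9](=[C:6]=O)/[C:1](=[CH:4]/Oc1ccccc1)OC` and the E-alkene path gives `CO[C:9](=[C:6]=O)/[C:1](=[CH:4]\Oc1ccccc1)OC`. Let us read the ring atom by atom. C9 and C1 each carry a methoxy group and are joined by the ring's double bond. C6 is the carbonyl carbon. C4 carries a hydrogen and the phenoxy group, and it closes the ring by its bond to C6.

Here is the change written out for the first path: `CO[C:9]1=[C:1](OC)[C@@H:4](Oc2ccccc2)[C:6]1=O>>CO[C:9](/[C:1](OC)=[CH:4]/Oc1ccccc1)=[C:6]=O`. One bond is lost, and with it the ring: C6-C4 breaks. Three others change their order. C6-C9 rises to a double bond, leaving C6 with double bonds to both oxygen and C9. C1-C4 rises to a double bond. C9-C1 drops to a single bond.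

That list of bonds is the same on both paths. The two products part only in how the groups on C1 and C4 are arranged about the C1-C4 double bond. This leaves three open questions. How far has the breaking bond gone at each transition state? How high is each barrier? Do the two products differ in energy?

Take the breaking bond, and keep in mind that the bond orders are of Wiberg's kind, in the IAO basis, at B3LYP-D3(BJ)/def2-SVP. Follow the first path to its saddle point: C6-C4 stands at 69% of its change in bond order at the Z-alkene transition state. Now follow the second: C6-C4 stands at 66% of its change in bond order at the E-alkene transition state.

Next come the heights. Both paths leave the same molecule, and their barriers can be set side by side. For all that comes now, barriers are counted from the reactant at its lowest located minimum; unless something else is named they are given in electronic energy, in the gas phase, at ωB97M-V/def2-TZVP//B3LYP-D3(BJ)/def2-SVP. In the calculation, from the Z-alkene path to the E-alkene path the barrier in electronic energy above the reactant at its lowest located minimum at ωB97M-V/def2-TZVP//B3LYP-D3(BJ)/def2-SVP in the gas phase goes up by 11.4 kcal/mol, from 29.8 kcal/mol to 41.2 kcal/mol. The Z-alkene path is favoured over the E-alkene path, of the paths computed.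

What can we say of the two transition states side by side? For the breaking bond, the share of its change in bond order that C6-C4 has made at the Z-alkene transition state, 69%, and that at the E-alkene transition state, 66%, are about the same. As for their place along the reaction, the transition state is late in both paths.

Now turn from the saddle points to the open-chain products, and ask the third question. Here the computed result is that the reaction energy in electronic energy between the separate, relaxed molecules of the two sides at ωB97M-V/def2-TZVP//B3LYP-D3(BJ)/def2-SVP in the gas phase on the Z-alkene path, 17.6 kcal/mol, and that on the E-alkene path, 17.7 kcal/mol, are about the same.

A further pair of barriers remains, from the method that produced the geometries. The barrier in electronic energy above the reactant at its lowest located minimum at B3LYP-D3(BJ)/def2-SVP in the gas phase on the Z-alkene path, 25.1 kcal/mol, is lower than that on the E-alkene path, 36.3 kcal/mol.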